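One bond has to be made and none has to be broken, as the labelled reaction `CC(C)C[C:1]#[N+:8][N-:7]/[C:3](C1CC1)=[N:4]/C>>CC(C)C[c:1]1[n:4](C)[c:3](C2CC2)[n:7][n:8]1` makes plain. The new bond is C1-N4, and it closes a chain that runs C1, N8, N7, C3, N4, so a ring forms. C1 bears the isobutyl group, C3 the cyclopropyl group and N4 the methyl group. The other changes lie in bonds that stay in place. C1-N8 is a triple bond in the reactant as drawn and a ring bond in the product. In one alternating drawing of the ring, C3-N4 drops to a single bond and N7-C3 rises to a double bond. The reactant carries a formal positive charge on N8 and a formal negative charge on N7, and the drawn product carries neither. The product ring has five atoms.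

As drawn, from left to right, this step is a ring closure of an N-imidoyl nitrile imine to a 4H-1,2,4-triazole.

How high is the saddle point on the way to this ring? From which minimum is that height counted? How far does the number move between levels on the same structures?

These questions need a convention: unless something else is named, an energy here is an electronic energy at ωB97M-V/def2-TZVP on geometries from B3LYP-D3(BJ)/def2-SVP in the gas phase and a barrier is counted from the reactant at its lowest located minimum. On that footing, the ring closure meets a barrier of 4.6 kcal/mol in electronic energy above the reactant at its lowest located minimum at ωB97M-V/def2-TZVP//B3LYP-D3(BJ)/def2-SVP in the gas phase.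

The minimum at the reactant end of the path is a starting point of its own. From there, the same saddle point stands at a barrier of 4.0 kcal/mol in electronic energy above the minimum at the reactant end of the path at ωB97M-V/def2-TZVP//B3LYP-D3(BJ)/def2-SVP in the gas phase.

Now the level of theory, with the geometries held fixed: level after level on the same structures (the saddle point and the minima on both sides, from B3LYP-D3(BJ)/def2-SVP), the barrier in electronic energy above the reactant at its lowest located minimum in the gas phase reads 6.2 kcal/mol at B3LYP-D3(BJ)/def2-SVP, 5.3 kcal/mol at B3LYP-D3(BJ)/6-31G(d), 7.0 kcal/mol at M06-2X/6-31G(d), 5.1 kcal/mol at ωB97X-D/6-311+G(d,p) and 4.6 kcal/mol at ωB97M-V/def2-TZVP. Each of these values can also be set against the level that supplied the geometries. For the first pair, in electronic energy in the gas phase, the change from B3LYP-D3(BJ)/def2-SVP to B3LYP-D3(BJ)/6-31G(d)//B3LYP-D3(BJ)/def2-SVP moves the barrier, counted from the reactant at its lowest located minimum, by 0.9 kcal/mol: the two values count as about the same. For the second pair, in electronic energy in the gas phase, the change from B3LYP-D3(BJ)/def2-SVP to M06-2X/6-31G(d)//B3LYP-D3(BJ)/def2-SVP moves the barrier, counted from the reactant at its lowest located minimum, by 0.8 kcal/mol: the two values count as about the same. For the third pair, in electronic energy in the gas phase, the change from B3LYP-D3(BJ)/def2-SVP to ωB97X-D/6-311+G(d,p)//B3LYP-D3(BJ)/def2-SVP lowers the barrier, counted from the reactant at its lowest located minimum, by 1.1 kcal/mol.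

Where does the step lead? It ends at the triazole `CC(C)Cc1nnc(C2CC2)n1C`. The ring closure has a -54.1 kcal/mol reaction energy in electronic energy between the minima at the two ends of the path at B3LYP-D3(BJ)/def2-SVP in the gas phase. The same step has a -61.9 kcal/mol reaction energy in electronic energy between the minima at the two ends of the path at ωB97M-V/def2-TZVP//B3LYP-D3(BJ)/def2-SVP in the gas phase.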